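Read `CO[C:3]1=[C:5]([N+](=O)[O-])[CH2:6][N:4]=[N:9][CH2:2]1>>CO[C:3]([C:5]([N+](=O)[O-])=[CH2:6])=[CH2:2].[N:4]#[N:9]` for C6-N4 and C2-N9: those are the two bonds that have to break, and no bond between a new pair of atoms has to be made. The step drawn here, read from left to right, is a retro-Diels-Alder loss of dinitrogen from a 3,6-dihydropyridazine to a diene.

On the left stands one molecule, a six-membered ring of four carbons and two nitrogens. N4 and N9 are neighbours in that ring, joined by a double bond, and neither carries anything else beyond its ring carbon: N4 is bonded to C6 and N9 to C2. C6 and C2 are methylene carbons, with two hydrogens each and no other group. The ring's carbon-carbon double bond is C5-C3. C5 carries the nitro group and is the neighbour of C6; C3 carries the methoxy group through its oxygen and is the neighbour of C2.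

On the right stand two molecules. One is dinitrogen, made of N4 and N9, and N9-N4 rises to a triple bond. The other is an open-chain diene with the carbon row C6, C5, C3, C2. In it, C6-C5 rises to a double bond, C3-C2 rises to a double bond, and C5-C3 drops to a single bond. Both ends of the diene are bare methylene groups.

Reaction energies are differences between the separate, relaxed molecules of the two sides; the comparison is of electronic energies in the gas phase; only the level of the energy changes: the geometries are those of B3LYP-D3(BJ)/def2-SVP. From M06-2X/def2-TZVP to ωB97M-V/def2-TZVP this step's reaction energy goes from -40.3 kcal/mol to -39.1 kcal/mol; the shift is +1.2 kcal/mol. In this class, with 345 steps counted, the shift has its median at +1.1 kcal/mol; +0.6 kcal/mol to +1.8 kcal/mol holds eight of ten; this step, one of those counted, lies inside that span. For a further step of this class, add 1.1 kcal/mol to its reaction energy at M06-2X/def2-TZVP to estimate the one at ωB97M-V/def2-TZVP, allowing 0.7 kcal/mol (how far the span above reaches from its median); it is the shift's spread that the margin measures: how near either level comes to the true value is another matter. Worked on this step, -40.3 kcal/mol plus 1.1 kcal/mol makes -39.2 kcal/mol; the calculation at ωB97M-V/def2-TZVP has -39.1 kcal/mol, a gap of 0.1 kcal/mol, inside the margin.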